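Which groups sit on the reacting atoms of `O=[C:2]=[CH:8]F.C1CO[CH:6]=[CH:5]C1>>O=[C:2]1[C@H:8](F)[C@H:5]2CCCO[C@@H:6]12`? In the ketene `O=[C:2]=[CH:8]F`, C2 carries the oxygen and is double-bonded to C8, and C8 carries one fluorine and one hydrogen. The alkene `[CH:5]1=[CH:6]OCCC1` is a six-membered ring with one oxygen in it. Its double bond joins C6, which bears the ring oxygen, to C5, which bears a ring methylene, and each of these two carbons has one hydrogen.

The step drawn here, read from left to right, is a [2+2] cycloaddition of a ketene with an alkene to a cyclobutanone.

Which bonds change? C8-C5 forms, joining the carbon with the fluorine to the alkene carbon beside the methylene. C2-C6 forms, joining the carbonyl carbon to the alkene carbon on the ring oxygen. C8-C2 drops to a single bond, and C6-C5 drops to a single bond.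

What does the product look like? In `O=[C:2]1[C@H:8](F)[C@H:5]2CCCO[C@@H:6]12`, the four-membered ring runs through C2, C8, C5 and C6, and it is fused to the oxygen ring along C6-C5. C8, C5 and C6 are drawn as stereocentres, each with one hydrogen.

One level serves throughout, B3LYP-D3(BJ)/def2-SVP, and the energies are electronic; every barrier is taken from the separated molecules; nothing was optimised in a solvent model: the gas-phase geometries are kept, and the energy in such a model is computed on them as they are.

For this step a barrier of 13.3 kcal/mol in the gas phase stands beside one of 9.6 kcal/mol in a conductor-like polarizable continuum model of acetonitrile: a change of -3.7 kcal/mol.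

Among the steps counted for the class, 72 in all, the shifts centre on a median of -3.5 kcal/mol, with eight of ten inside -5.8 kcal/mol to -1.8 kcal/mol; this step, itself counted, lies within that span.

Where a further step of this class comes in, its barrier in the gas phase less 3.5 kcal/mol stands for the one in the conductor-like model of acetonitrile, in most cases within 2.3 kcal/mol (so far does the span reach from its median); the margin tells how well the one medium's barrier can stand in for the other's, nothing on the continuum model's accuracy; the margin of this class is larger than half of its median shift (2.3 kcal/mol against 3.5 kcal/mol): in eight of ten counted steps the barrier shifts the same way, by -5.8 kcal/mol at one end and -1.8 kcal/mol at the other.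

With this step's own numbers the rule reads 13.3 kcal/mol less 3.5 kcal/mol, or 9.8 kcal/mol; computed in the conductor-like model of acetonitrile, the barrier is 9.6 kcal/mol, a distance of 0.2 kcal/mol, inside the margin; the barrier in the gas phase, left as it is, lies 3.7 kcal/mol from the value computed in the conductor-like model of acetonitrile.

How often such an estimate holds was counted on some computed cases of the class; for further cases it may hold less often.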